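`C[C:8]1=[C:3](c2c(F)c(F)c(F)c(F)c2F)[CH2:5][O:4][S@:6](=O)[CH2:9]1>>C[C:8]([C:3](c1c(F)c(F)c(F)c(F)c1F)=[CH2:5])=[CH2:9].O=[S:6]=[O:4]`

`C[C:8]1=[C:3](c2cccc([N+](=O)[O-])c2)[CH2:5][O:4][S@:6](=O)[CH2:9]1>>C[C:8]([C:3](c1cccc([N+](=O)[O-])c1)=[CH2:5])=[CH2:9].O=[S:6]=[O:4]`

As drawn, from left to right, either reaction is a retro-hetero-Diels-Alder loss of sulfur dioxide from a sultine to a diene.

The one change between the two starting materials is the aryl group on C3: the pentafluorophenyl member carries a benzene ring with fluorine on all five free ring carbons, and the 3-nitrophenyl member carries a benzene ring with a single nitro group, meta to the carbon joined to C3. Everything else in the two drawings is the same. Each molecule is a six-membered ring of C3, C5, O4, S6, C9 and C8, with a double bond between C8 and C3, a methyl group on C8, and a second oxygen doubly bonded to S6 outside the ring. C5 and C9 are methylene carbons.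

The drawn change is the same for both members. C9-S6 breaks and C5-O4 breaks; no new bond joins atoms that were apart, and the ring opens into two molecules. C9-C8 rises to a double bond, C3-C5 rises to a double bond, O4-S6 rises to a double bond, and C8-C3 drops to a single bond. The aryl group stands directly on C3, a reacting atom that keeps its three neighbours and is bonded to C5, one end of the breaking C5-O4 bond. The fluorines and the nitro group stand out on the benzene ring, away from the reacting atoms. The products are sulfur dioxide, which holds S6, O4 and the second oxygen, and a diene with C9 and C5 as its methylene ends, the methyl group on C8 and each member's aryl group on C3.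

Electronic energy and the level B3LYP-D3(BJ)/def2-SVP apply to every barrier here; the zero of both barriers is the reactant at its lowest located minimum; no lower barrier is named where the two lie within 1.0 kcal/mol; the geometries come from the gas phase for both media.

The barriers in the gas phase are 20.5 kcal/mol for the pentafluorophenyl member and 17.6 kcal/mol for the 3-nitrophenyl member; the 3-nitrophenyl member's is the lower by 2.9 kcal/mol.

In a conductor-like polarizable continuum model of toluene the barrier is 20.6 kcal/mol for the pentafluorophenyl member and 18.2 kcal/mol for the 3-nitrophenyl member, a gap of 2.4 kcal/mol with the 3-nitrophenyl member as the lower.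

Going from the gas phase to the conductor-like model of toluene, the barrier of the pentafluorophenyl member moves by +0.1 kcal/mol, that of the 3-nitrophenyl member by +0.6 kcal/mol: the gap (the 3-nitrophenyl member's barrier less the pentafluorophenyl member's) goes from -2.9 kcal/mol to -2.4 kcal/mol and so moves by 0.5 kcal/mol.

Over 240 counted pairs, made of 221 reactions of this class, by size, the median move is 0.3 kcal/mol for a barrier and 0.2 kcal/mol for a gap, and eight gaps of ten move by 0.4 kcal/mol or less; 117 of the pairs have a gap that is called in the gas phase: in the conductor-like model of toluene the order is kept in 112 of these, turned round in none and too close to call in 5; the count takes in this pair too.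

Where a further pair of the class comes in, the gap in the gas phase stands for the gap in the conductor-like model of toluene, give or take 0.4 kcal/mol in eight cases of ten; a single barrier moves further, though by less than twice as much: 0.3 kcal/mol in the median against 0.2 kcal/mol; these numbers leave aside how near the continuum model comes to the truth.

With 0.5 kcal/mol, the move of this pair's gap lies beyond the allowance of 0.4 kcal/mol; the 3-nitrophenyl member has the lower barrier in the gas phase and in the conductor-like model of toluene alike: the order holds.

How often such an estimate holds was counted on some computed cases of the class; for further cases it may hold less often.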